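Notes to self on the fragmentation of `[H]/N=[C:9](\[NH:2][C:5](=O)C(=O)O)[CH2:4]N`, starting from what is drawn. C9 is the amidine carbon. It carries an imine nitrogen, the nitrogen N2 and the methylene carbon C4, and C4 carries an amino group. N2 bears a hydrogen and is acylated: it is bonded to C5, a carbonyl carbon whose other neighbour is a carboxylic acid group. The atoms C4, C9, N2 and C5 form a chain in the reactant, and a contact between its two ends closes the ring of four atoms that the transition state needs.

The products are `N[CH2:4][C:5](=O)C(=O)O` and `N=[C:9]=[NH:2]`. Reading one side against the other: C4-C5 forms, C4-C9 breaks, N2-C5 breaks. The aminomethyl group moves from the amidine carbon to the carbonyl carbon, and what remains of the amidine leaves as the cumulated fragment with C9 in the middle.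

What would one expect from the structures alone? The forecaster reasoned that the amino group on C4 could support C4 while its bond to C9 stretches. It thought that the carbonyl oxygen and the acid group next to C5 should make C5 receptive to the incoming carbon. The forecaster pictured C4 swinging over to C5 while C4-C9 gives way, and it expected the bond from N2 to C5 to be cut only afterwards. From that picture the path should run in two stages around a single transition state, with C4-C9 the earlier of the two breaking bonds. The forecaster argued that an alkyl shift through a ring of four atoms should be costly, and it guessed a barrier to go with that view. It expected the transition state to be central.

Now along the computed path. Two conventions before any number: energies are given in electronic energy at B3LYP-D3(BJ)/def2-SVP in the gas phase, unless something else is named, and a barrier is counted from the minimum at the reactant end of the path. Also, the bond orders are of Wiberg's kind, in the IAO basis.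

At the reactant end of the bond-changing stretch, the thing to check is the gap between the two ends of the chain and the state of the two bonds that have to go. 1% into the stretch of the path in which the bonds change, the electronic energy at B3LYP-D3(BJ)/def2-SVP in the gas phase stands at 18.8 kcal/mol above the minimum at the reactant end of the path; C4-C5 is 2.62 Å long (bond order 0.01), C4-C9 is 1.54 Å long (0.94), N2-C5 is 1.39 Å long (1.08).

Where is the top? In the calculation the transition state comes at 52% of the stretch of the path in which the bonds change. On its character, the blind forecast that the transition state would be central holds: judged by how far the bond changes have come, the transition state is central. The climb to that point comes out as a barrier in electronic energy above the minimum at the reactant end of the path at B3LYP-D3(BJ)/def2-SVP in the gas phase that comes to 81.6 kcal/mol. A single-point check on the same geometries has a barrier in electronic energy above the minimum at the reactant end of the path at ωB97M-V/def2-TZVP//B3LYP-D3(BJ)/def2-SVP in the gas phase that comes to 88.6 kcal/mol. For the height, then: the blind forecast of 55.0 kcal/mol for the barrier in electronic energy above the minimum at the reactant end of the path at B3LYP-D3(BJ)/def2-SVP in the gas phase came out 26.6 kcal/mol too low.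

Past the top, look at the same three bonds again, and in particular at what is left between N2 and C5. 75% into the stretch of the path in which the bonds change, the electronic energy at B3LYP-D3(BJ)/def2-SVP in the gas phase stands at 61.2 kcal/mol above the minimum at the reactant end of the path; C4-C5 is 1.69 Å long (bond order 0.82), C4-C9 is 2.73 Å long (0.01), N2-C5 is 1.70 Å long (0.52).

That leaves the sequence of the two breaking bonds. The halfway marks are the cleanest handle here: C4-C9 is half changed at 36% of the stretch of the path in which the bonds change, and N2-C5 is half changed at 69% of that stretch. The blind forecast that C4-C9 would change before N2-C5 along the path holds: along the path C4-C9 changes before N2-C5. Last question for these notes, how the bond changes are spread over the path: the forecast that the path would run in two stages does not hold: along the path the bonds change in one stage.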